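Question: how high is the barrier of the step `C/[N+:6]([O-:2])=[CH:1]/c1cccs1.COC(=O)OC[C:9]#[CH:4]>>COC(=O)OC[C:9]1=[CH:4][C@H:1](c2cccs2)[N:6](C)[O:2]1`, and how does that number depend on what is counted?

C1 carries a thiophene ring and one hydrogen and is doubly bonded to N6, which bears a methyl group and the formally negative O2. C4 is the terminal alkyne carbon. C9 is the internal alkyne carbon, joined through a methylene group to the carbonate. C1-C4 and O2-C9 are the two new bonds, C1-N6 drops to a single bond, and C4-C9 drops from a triple to a double bond. The product ring holds five atoms: C1, C4, C9, O2 and N6.

The step drawn here, read from left to right, is a 1,3-dipolar cycloaddition of a nitrone to an alkyne.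

The forecaster reasoned that the methylene insulates the carbonate from C9 and that the alkyne is nearly unactivated. It reasoned that the thiophene conjugates with the nitrone and that this lowers the reactivity of the dipole. The forecaster concluded that this pair should react reluctantly. For the overall change the forecaster argued that two pi bonds are exchanged for two sigma bonds. The weak nitrogen-oxygen single bond in the new ring and the lost conjugation with the thiophene should cost something. The forecaster judged that the exchange should still be strongly downhill.

What follows is electronic energy at ωB97M-V/def2-TZVP on geometries from B3LYP-D3(BJ)/def2-SVP in the gas phase wherever nothing else is named, with each barrier counted from the complex of the two partners. The calculation gives a 22.2 kcal/mol barrier in electronic energy above the complex of the two partners at ωB97M-V/def2-TZVP//B3LYP-D3(BJ)/def2-SVP in the gas phase. Concerning this height, the blind forecast of 22.0 kcal/mol for the barrier in electronic energy above the complex of the two partners at ωB97M-V/def2-TZVP//B3LYP-D3(BJ)/def2-SVP in the gas phase was 0.2 kcal/mol too low, which counts as a hit.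

The kind of energy is the first thing to vary. Zero-point energy brings a 22.1 kcal/mol barrier in electronic energy with zero-point energy above the complex of the two partners at ωB97M-V/def2-TZVP//B3LYP-D3(BJ)/def2-SVP in the gas phase. Enthalpy comes next, with a 21.2 kcal/mol barrier in enthalpy above the complex of the two partners at ωB97M-V/def2-TZVP//B3LYP-D3(BJ)/def2-SVP in the gas phase. The harmonic treatment of free energy yields a 23.2 kcal/mol barrier in free energy (harmonic, 1 atm) above the complex of the two partners at ωB97M-V/def2-TZVP//B3LYP-D3(BJ)/def2-SVP in the gas phase.

The treatment of low modes after Grimme gives each vibration an entropy between that of a harmonic oscillator and that of a free rotor, closer to the rotor the softer the vibration, while zero-point energy and enthalpy stay harmonic. That treatment yields a 23.0 kcal/mol barrier in free energy (low modes after Grimme, 1 atm) above the complex of the two partners at ωB97M-V/def2-TZVP//B3LYP-D3(BJ)/def2-SVP in the gas phase.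

The standard state is the last choice of this kind. The molar standard state brings a 23.2 kcal/mol barrier in free energy (harmonic, 1 M) above the complex of the two partners at ωB97M-V/def2-TZVP//B3LYP-D3(BJ)/def2-SVP in the gas phase, and with the Grimme treatment it brings a 23.0 kcal/mol barrier in free energy (low modes after Grimme, 1 M) above the complex of the two partners at ωB97M-V/def2-TZVP//B3LYP-D3(BJ)/def2-SVP in the gas phase.

The level of theory comes next. With the saddle point and the minima on both sides kept as optimised at B3LYP-D3(BJ)/def2-SVP, the barrier in electronic energy above the complex of the two partners in the gas phase comes to 21.7 kcal/mol at B3LYP-D3(BJ)/def2-SVP, 20.1 kcal/mol at M06-2X/6-31G(d), 24.6 kcal/mol at ωB97X-D/def2-TZVP and 22.2 kcal/mol at ωB97M-V/def2-TZVP. Going from B3LYP-D3(BJ)/def2-SVP to M06-2X/6-31G(d)//B3LYP-D3(BJ)/def2-SVP, in electronic energy in the gas phase, lowers the barrier, counted from the complex of the two partners, by 1.6 kcal/mol, whereas going from B3LYP-D3(BJ)/def2-SVP to ωB97X-D/def2-TZVP//B3LYP-D3(BJ)/def2-SVP, in electronic energy in the gas phase, raises the barrier, counted from the complex of the two partners, by 2.9 kcal/mol.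

The medium comes last. Going from the gas phase to a conductor-like polarizable continuum model of toluene at B3LYP-D3(BJ)/def2-SVP, in electronic energy, moves the barrier, counted from the complex of the two partners, by 0.5 kcal/mol, which counts as about the same, and going from the gas phase to the SMD (solvation model based on density) continuum model of toluene at B3LYP-D3(BJ)/def2-SVP, in electronic energy, moves the barrier, counted from the complex of the two partners, by 0.1 kcal/mol, which counts as about the same. Going from the gas phase to the SMD (solvation model based on density) continuum model of acetonitrile at B3LYP-D3(BJ)/def2-SVP, in electronic energy, moves the barrier, counted from the complex of the two partners, by 0.7 kcal/mol, which counts as about the same.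

The step ends in the ring `COC(=O)OCC1=C[C@H](c2cccs2)N(C)O1`. The path closes with a reaction energy in electronic energy between the minima at the two ends of the path at B3LYP-D3(BJ)/def2-SVP in the gas phase that comes to -30.2 kcal/mol. A second figure for it is a reaction energy in electronic energy between the minima at the two ends of the path at ωB97M-V/def2-TZVP//B3LYP-D3(BJ)/def2-SVP in the gas phase that comes to -37.4 kcal/mol. The blind forecast of -35.0 kcal/mol for the reaction energy in electronic energy between the minima at the two ends of the path at ωB97M-V/def2-TZVP//B3LYP-D3(BJ)/def2-SVP in the gas phase was 2.4 kcal/mol too high.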